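The bonds that have to be made and broken are all in the labels of `C[CH2:3][OH:9].C[C@@H](OC(F)(F)F)[CH:6]=[O:1]>>C[CH:3]=[O:9].C[C@@H](OC(F)(F)F)[CH2:6][OH:1]`. H3-C6 and H9-O1 form; H3-C3 and O9-H9 break. So we have two hydrogens to keep our eyes on. On the alcohol, H3 is bonded to C3 and H9 is bonded to O9; on the carbonyl partner, C6 and O1 are the atoms that receive them. C3-O9 rises to a double bond and C6-O1 drops to a single bond. The carbon next to C6 carries a methyl group and a trifluoromethoxy group, and none of its bonds changes as drawn. As drawn, from left to right, this step is an uncatalysed transfer of two hydrogens from an alcohol to a carbonyl group.

We have one set of structures to work with. The saddle point and the minima on both sides are optimised at B3LYP-D3(BJ)/def2-SVP, and every other level on our board is a single point on those geometries. Three questions stand open. How high is the barrier for this step at the level of the geometry? How far does that number differ from level to level? And what does each level give for the reaction energy? Our convention for the board: what follows is electronic energy at B3LYP-D3(BJ)/def2-SVP in the gas phase, with each barrier counted from the separated molecules, wherever nothing else is named.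

We open the column with the level of the geometry itself, and the calculation finds a barrier of 15.9 kcal/mol at B3LYP-D3(BJ)/def2-SVP in the gas phase, in electronic energy, above the separated molecules. Under it we write the entry for the same basis set with the dispersion term left off, a barrier of 20.7 kcal/mol at B3LYP/def2-SVP//B3LYP-D3(BJ)/def2-SVP in the gas phase, in electronic energy, above the separated molecules. Then we put the dispersion term back and take a second basis set, and the entry is a barrier of 19.1 kcal/mol at B3LYP-D3(BJ)/6-31G(d)//B3LYP-D3(BJ)/def2-SVP in the gas phase, in electronic energy, above the separated molecules. Keeping that basis set, we write down the next functional, a barrier of 22.6 kcal/mol at M06-2X/6-31G(d)//B3LYP-D3(BJ)/def2-SVP in the gas phase, in electronic energy, above the separated molecules. That same functional with a third basis set comes to a barrier of 23.8 kcal/mol at M06-2X/def2-TZVP//B3LYP-D3(BJ)/def2-SVP in the gas phase, in electronic energy, above the separated molecules. The last name in the column, a further functional on that third basis set, has a barrier of 24.9 kcal/mol at ωB97M-V/def2-TZVP//B3LYP-D3(BJ)/def2-SVP in the gas phase, in electronic energy, above the separated molecules.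

Now the reaction energies that the calculation gives, in the same order. The column opens with a reaction energy of -5.4 kcal/mol at B3LYP-D3(BJ)/def2-SVP in the gas phase, in electronic energy, between the separate, relaxed molecules of the two sides, and beneath it stands a reaction energy of -5.0 kcal/mol at B3LYP/def2-SVP//B3LYP-D3(BJ)/def2-SVP in the gas phase, in electronic energy, between the separate, relaxed molecules of the two sides. Next we write a reaction energy of -5.1 kcal/mol at B3LYP-D3(BJ)/6-31G(d)//B3LYP-D3(BJ)/def2-SVP in the gas phase, in electronic energy, between the separate, relaxed molecules of the two sides and a reaction energy of -5.2 kcal/mol at M06-2X/6-31G(d)//B3LYP-D3(BJ)/def2-SVP in the gas phase, in electronic energy, between the separate, relaxed molecules of the two sides. The two entries that close the column are a reaction energy of -5.1 kcal/mol at M06-2X/def2-TZVP//B3LYP-D3(BJ)/def2-SVP in the gas phase, in electronic energy, between the separate, relaxed molecules of the two sides and a reaction energy of -5.1 kcal/mol at ωB97M-V/def2-TZVP//B3LYP-D3(BJ)/def2-SVP in the gas phase, in electronic energy, between the separate, relaxed molecules of the two sides.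

Now we set each barrier against the level of the geometry, in the same order of levels. We begin with the dispersion term: at B3LYP-D3(BJ)/def2-SVP, in electronic energy, the D3(BJ) dispersion term lowers the barrier, counted from the separated molecules, by 4.8 kcal/mol. On the second basis set, set against B3LYP-D3(BJ)/def2-SVP, B3LYP-D3(BJ)/6-31G(d)//B3LYP-D3(BJ)/def2-SVP raises the barrier, counted from the separated molecules, by 3.2 kcal/mol; both barriers are in electronic energy in the gas phase. For the next functional on that basis set, set against B3LYP-D3(BJ)/def2-SVP, M06-2X/6-31G(d)//B3LYP-D3(BJ)/def2-SVP raises the barrier, counted from the separated molecules, by 6.7 kcal/mol; both barriers are in electronic energy in the gas phase. With the third basis set, set against B3LYP-D3(BJ)/def2-SVP, M06-2X/def2-TZVP//B3LYP-D3(BJ)/def2-SVP raises the barrier, counted from the separated molecules, by 7.9 kcal/mol; both barriers are in electronic energy in the gas phase. And for the last name in the column, set against B3LYP-D3(BJ)/def2-SVP, ωB97M-V/def2-TZVP//B3LYP-D3(BJ)/def2-SVP raises the barrier, counted from the separated molecules, by 9.0 kcal/mol; both barriers are in electronic energy in the gas phase.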